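Groups at the reacting atoms, read off the drawing: `COC(=O)[CH:2]=[N+:6]=[N-:3].C[CH:8]=[S:9]>>COC(=O)[C@H:2]1[N:6]=[N:3][C@H:8](C)[S:9]1`. The step drawn here, read from left to right, is a 1,3-dipolar cycloaddition of a diazo compound to a thiocarbonyl group. In `COC(=O)[CH:2]=[N+:6]=[N-:3]`, C2 carries one hydrogen and a methyl ester group, whose carbonyl carbon is bonded directly to C2. C2 is double-bonded to N6, which bears the formal plus charge, and N6 is double-bonded to the terminal N3, which bears the formal minus charge. In `C[CH:8]=[S:9]`, C8 carries one hydrogen and a methyl group and is double-bonded to S9. Two bonds form: C2-S9 joins the ester-bearing carbon to sulfur, and N3-C8 joins the terminal nitrogen to the thiocarbonyl carbon. C2-N6 drops to a single bond, and S9-C8 drops to a single bond. In `COC(=O)[C@H:2]1[N:6]=[N:3][C@H:8](C)[S:9]1` a new ring closes through C2, N6, N3, C8 and S9, and both formal charges are gone. C2 now bears its hydrogen, the ester group, N6 and S9; C8 bears its hydrogen, the methyl group, N3 and S9. Both are stereocentres as drawn. The two barriers are taken from the separated molecules; one level serves throughout, B3LYP-D3(BJ)/def2-SVP in the gas phase, for geometries and harmonic frequencies too; in this class two molecules meet at the saddle point. No vibration is ever at rest; what all of them keep at absolute zero is the zero-point energy, and its change enters the barrier. With zero-point energy the barrier of this step reads 6.2 kcal/mol, in electronic energy 4.7 kcal/mol: they differ by the correction, +1.5 kcal/mol. In the 44 steps counted for this class the median correction is +1.4 kcal/mol, four in five from +1.0 kcal/mol to +1.8 kcal/mol; this step's correction lies inside that range. With only the electronic barrier of a further step in hand: add 1.4 kcal/mol, keep 0.4 kcal/mol as margin; at least four of five counted steps lay inside. Checked on this step itself: 6.1 kcal/mol from the rule, 6.2 kcal/mol from the calculation, a distance of 0.1 kcal/mol, inside the margin.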